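How much does the barrier of this step depend on the level of theory?

Start with the drawing: `CC(=O)N(C)c1ccc([CH2:2][c:4]2[n:5][o:8][c:7](=O)[o:9]2)cc1>>CC(=O)N(C)c1ccc([CH2:2][N:5]=[C:4]=[O:9])cc1.O=[C:7]=[O:8]`. The reactant holds a five-membered ring of C4, N5, O8, C7 and O9. C7 carries a carbonyl oxygen outside the ring. C4 carries the methylene carbon C2, and C2 carries a benzene ring. At the opposite position of that benzene ring sits an acetamide nitrogen, which also bears a methyl group.

As drawn, from left to right, this step is a loss of carbon dioxide from a dioxazolone to an isocyanate (the Lossen type).

Reading the two sides against each other, C2-N5 is the new bond, while C2-C4, N5-O8 and C7-O9 break. C4-O9 rises to a double bond. O8-C7 rises to a double bond as well.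

The saddle point and the minima on both sides were optimised at B3LYP-D3(BJ)/def2-SVP, and every other level here is a single point on those structures. What does the dispersion term do to the barrier? What does a change of basis set do, and what does a change to another functional do?

Barriers are counted from the reactant at its lowest located minimum; unless something else is named they are given in electronic energy, in the gas phase, at B3LYP-D3(BJ)/def2-SVP.

Begin with the dispersion term: at B3LYP-D3(BJ)/def2-SVP, in electronic energy, the D3(BJ) dispersion term moves the barrier, counted from the reactant at its lowest located minimum, by 0.5 kcal/mol, which counts as about the same. Now keep the functional and swap the basis set: in electronic energy in the gas phase, the change from B3LYP-D3(BJ)/def2-SVP to B3LYP-D3(BJ)/6-31G(d)//B3LYP-D3(BJ)/def2-SVP moves the barrier, counted from the reactant at its lowest located minimum, by 0.5 kcal/mol, which counts as about the same. A second basis set comes next, and in electronic energy in the gas phase, the change from B3LYP-D3(BJ)/def2-SVP to B3LYP-D3(BJ)/def2-TZVP//B3LYP-D3(BJ)/def2-SVP lowers the barrier, counted from the reactant at its lowest located minimum, by 3.3 kcal/mol. Then come two levels with other functionals. For the first of them, in electronic energy in the gas phase, the change from B3LYP-D3(BJ)/def2-SVP to M06-2X/def2-TZVP//B3LYP-D3(BJ)/def2-SVP raises the barrier, counted from the reactant at its lowest located minimum, by 7.8 kcal/mol. For the second, in electronic energy in the gas phase, the change from B3LYP-D3(BJ)/def2-SVP to PBE0-D3(BJ)/def2-TZVP//B3LYP-D3(BJ)/def2-SVP raises the barrier, counted from the reactant at its lowest located minimum, by 5.8 kcal/mol.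

Now the barriers themselves, in the same order of levels. Written out, keeping the structures of the saddle point and of the minima on both sides as B3LYP-D3(BJ)/def2-SVP gave them, the barrier in electronic energy above the reactant at its lowest located minimum in the gas phase is 37.1 kcal/mol at B3LYP-D3(BJ)/def2-SVP, 37.6 kcal/mol at B3LYP/def2-SVP, 36.7 kcal/mol at B3LYP-D3(BJ)/6-31G(d), 33.8 kcal/mol at B3LYP-D3(BJ)/def2-TZVP, 44.9 kcal/mol at M06-2X/def2-TZVP and 43.0 kcal/mol at PBE0-D3(BJ)/def2-TZVP.

The drawing also poses a second question: what energy separates the reactant from the isocyanate and carbon dioxide? Take the levels in the same order again. The calculation gives a reaction energy of -38.7 kcal/mol in electronic energy between the separate, relaxed molecules of the two sides at B3LYP-D3(BJ)/def2-SVP in the gas phase. Beside it stands a reaction energy of -42.0 kcal/mol in electronic energy between the separate, relaxed molecules of the two sides at B3LYP/def2-SVP//B3LYP-D3(BJ)/def2-SVP in the gas phase. The first swap of basis set brings a reaction energy of -34.1 kcal/mol in electronic energy between the separate, relaxed molecules of the two sides at B3LYP-D3(BJ)/6-31G(d)//B3LYP-D3(BJ)/def2-SVP in the gas phase, and the second brings a reaction energy of -42.6 kcal/mol in electronic energy between the separate, relaxed molecules of the two sides at B3LYP-D3(BJ)/def2-TZVP//B3LYP-D3(BJ)/def2-SVP in the gas phase. With the first of the other functionals, the step has a reaction energy of -37.2 kcal/mol in electronic energy between the separate, relaxed molecules of the two sides at M06-2X/def2-TZVP//B3LYP-D3(BJ)/def2-SVP in the gas phase. The last entry is a reaction energy of -34.1 kcal/mol in electronic energy between the separate, relaxed molecules of the two sides at PBE0-D3(BJ)/def2-TZVP//B3LYP-D3(BJ)/def2-SVP in the gas phase.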